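Which bonds change in the reaction `COC[C:3]1=[C:5](C)[O:10][C:4](=[O:7])[C:2]1=[O:6]>>COC[C:3]([C:5](C)=[O:10])=[C:2]=[O:6].[C-:4]#[O+:7]`, and how high is the barrier of this step?

O10-C4 and C4-C2 have to break, and the step joins no atoms that were apart. These are the two ring bonds at C4. With both broken, O7 is the one neighbour C4 still has, and this pair departs as carbon monoxide, `[C-]#[O+]`.

The reactant `COC[C:3]1=[C:5](C)[O:10][C:4](=[O:7])[C:2]1=[O:6]` is a five-membered ring of C2, C3, C5, O10 and C4. C3 and C5 are joined by the one carbon-carbon double bond of the ring; C3 carries the methoxymethyl group and C5 the methyl group. O10 links C5 to C4, and C4 bears the carbonyl oxygen O7, so C4 is the carbonyl carbon of a cyclic ester. C2 bears the carbonyl oxygen O6 and stands between C3 and C4, so the two carbonyl carbons are neighbours.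

Take C4 and O7 away and an open chain remains, whose atoms must make up for the lost bonds. O10 keeps one of its two ring bonds, and O10-C5 rises to a double bond. C5 is now the carbon of a ketone that carries the methyl group, and C3-C5 drops to a single bond. C2 has lost its bond to C4, and C2-C3 rises to a double bond. C2 then has double bonds to C3 and to O6, the ketene unit of `COC[C:3](=[C:2]=[O:6])[C:5](C)=[O:10]`. C3 keeps the methoxymethyl group. On the other fragment, C4-O7 is a double bond in the reactant and is drawn as a triple bond in the carbon monoxide.

Each number in a solvent rests on single points at the gas-phase geometries, in electronic energy at B3LYP-D3(BJ)/def2-SVP, and is set against the gas phase; the barrier is counted from the minimum at the reactant end of the path; up to 0.5 kcal/mol counts as about the same.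

In the calculation this loss of carbon monoxide has a barrier of 29.4 kcal/mol in the gas phase.

In the conductor-like model acetonitrile raises the barrier by 3.1 kcal/mol and toluene raises it by 1.7 kcal/mol.

In SMD acetonitrile raises the barrier by 4.2 kcal/mol and toluene raises it by 2.6 kcal/mol.

Between the conductor-like model and SMD the barrier differs most for acetonitrile: by 1.1 kcal/mol, SMD's being the higher.

Charges are IAO charges.

The labelled atoms are the ring atoms C2, C3, C4, C5 and O10 of the reactant with the carbonyl oxygens O6 and O7, and the bonds that change at them are O10-C4, C4-C2, O10-C5, C4-O7, C2-C3, C3-C5 and C2-O6.

The labelled atoms bear about as much charge, whatever its sign, at the transition state as at the reactant end of the path.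

Take 100 steps computed alike whose labelled atoms bear about as much charge, signs aside, at the transition state: acetonitrile in the conductor-like model lowers the barrier in 48 of them, leaves it about the same in 35 and raises it in 17; this step is among the 17 with the higher barrier; in SMD acetonitrile raises this step's barrier.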